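How far does the barrier of this azide cycloaddition shift when the side chain on the alkyne is exchanged?

Let us take it slowly and begin with the drawings. The acetoxymethyl member is `C=C[N:1]=[N+:8]=[N-:5].CC(=O)OCC[C:6]#[CH:3]>>C=C[n:1]1[n:8][n:5][c:6](CCOC(C)=O)[cH:3]1`, and the isopropoxy member is `C=C[N:1]=[N+:8]=[N-:5].CC(C)OC[C:6]#[CH:3]>>C=C[n:1]1[n:8][n:5][c:6](COC(C)C)[cH:3]1`. In both, the vinyl group sits on N1, C3 carries only a hydrogen, and the side chain sits on C6. In each reaction N1-C3 forms and N5-C6 forms. Each side chain begins with a methylene on C6. The difference lies further off. The alkyne `[CH:3]#[C:6]CCOC(C)=O` has two methylene groups between C6 and the ester oxygen, and the alkyne `[CH:3]#[C:6]COC(C)C` has one methylene between C6 and an ether oxygen that carries the isopropyl group.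

The forecaster reasoned that the oxygen of the isopropoxy member would draw electron density from the triple bond and lower the alkyne orbitals. It reasoned that this would make the alkyne a slightly better partner for the azide. The oxygen of the acetoxymethyl member should pull more weakly from two carbons away. The forecaster expected the isopropoxy member to have the lower barrier, and it guessed that the gap would be small.

The setting, unless another is named: electronic energy, ωB97M-V/def2-TZVP//B3LYP-D3(BJ)/def2-SVP, the gas phase, with a barrier measured from the separated molecules. On the order of the two members, the blind forecast that the isopropoxy member would have the lower barrier holds: the barrier in electronic energy above the separated molecules at ωB97M-V/def2-TZVP//B3LYP-D3(BJ)/def2-SVP in the gas phase for the acetoxymethyl member, 20.6 kcal/mol, is higher than that for the isopropoxy member, 19.2 kcal/mol. The blind forecast of 0.8 kcal/mol for the gap by which the isopropoxy member would lie below the other, both barriers taken in electronic energy above the separated molecules at ωB97M-V/def2-TZVP//B3LYP-D3(BJ)/def2-SVP in the gas phase, came out 0.6 kcal/mol too small, which counts as a hit. For the swap of side chains, the barrier in electronic energy above the separated molecules at ωB97M-V/def2-TZVP//B3LYP-D3(BJ)/def2-SVP in the gas phase of the isopropoxy member lies 1.4 kcal/mol below that of the acetoxymethyl member.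

Now let us look inside each transition state. A word on terms comes before the bonds: the charges are IAO charges and the bond orders are of Wiberg's kind, in the IAO basis, at B3LYP-D3(BJ)/def2-SVP. The side chain stands on C6, the atom that N5 attacks. The bond to ask about is N5-C6, and then N1-C3 at the other end of the azide. How far has each come? At the transition state of the acetoxymethyl member, N5-C6 and N1-C3 are about equally far along, and N5-C6 and N1-C3 are about equally far along at the transition state of the isopropoxy member. And where on the path do these saddle points stand? The transition state is early in both members. Looking at both saddle points, the two members are about the same in the mean share of their change in bond order that the two forming bonds have made, the charge on N1, the charge on N5, the charge on C3, the charge on C6 and the synchronicity, all at the transition state.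

Where does the step end? At the end of its path, the acetoxymethyl member shows a reaction energy of -72.9 kcal/mol in electronic energy between the separate, relaxed molecules of the two sides at ωB97M-V/def2-TZVP//B3LYP-D3(BJ)/def2-SVP in the gas phase for the acetoxymethyl member. The isopropoxy member shows a reaction energy of -73.9 kcal/mol in electronic energy between the separate, relaxed molecules of the two sides at ωB97M-V/def2-TZVP//B3LYP-D3(BJ)/def2-SVP in the gas phase for the isopropoxy member.

Finally, with the method that produced the geometries, the barrier in electronic energy above the separated molecules at B3LYP-D3(BJ)/def2-SVP in the gas phase for the isopropoxy member, 12.8 kcal/mol, is lower than that for the acetoxymethyl member, 14.2 kcal/mol.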